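`C[C:7]1=[N+:4]([O-:9])CCC1.COCC[C:8]#[CH:6]`

The bonds to be made are C7-C6 and O9-C8, and the drawing shows none that has to break outright: `C[C:7]1=[N+:4]([O-:9])CCC1.COCC[C:8]#[CH:6]>>COCC[C:8]1=[CH:6][C@@:7]2(C)CCC[N:4]2[O:9]1`.

The step drawn here, read from left to right, is a 1,3-dipolar cycloaddition of a nitrone to an alkyne.

On the left, C7 is a ring carbon that carries a methyl group and a double bond to N4. N4 bears the positive charge and O9 the negative one, and O9 is bonded to N4 alone. In the alkyne, C6 is the end carbon with its one hydrogen, and C8 carries the chain of two methylene groups that ends in the methoxy group.

On the right, C7-N4 drops to a single bond, and C6-C8, a triple bond in the alkyne, stands as a double bond. C7 now has four single bonds, to its methyl group, N4, C6 and a ring methylene, and O9 sits between N4 and C8. The new ring holds C8, C6, C7, N4 and O9, and neither charge remains. The atoms to watch along the path are C6 and C7 for one new bond, C8 and O9 for the other.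

Two conventions hold from here on: unless the sentence names something else, read every energy as electronic energy at B3LYP-D3(BJ)/def2-SVP in the gas phase and every barrier as measured from the complex of the two partners; bond orders are Wiberg bond orders in the IAO basis and charges are IAO charges.

Where do C7-C6 and O9-C8 stand near the opening of the stretch in which the bonds change? 1% into the stretch of the path in which the bonds change, the electronic energy at B3LYP-D3(BJ)/def2-SVP in the gas phase stands at 9.8 kcal/mol above the complex of the two partners; C7-C6 is 2.60 Å long (bond order 0.05), O9-C8 is 2.52 Å long (0.06).

Where along that stretch does the transition state lie? 38% of the stretch of the path in which the bonds change lies before the transition state. Judged by how far the bond changes have come at the transition state, 32% on average (under 40% early, over 60% late), the transition state is early; the per cent of the stretch says where it lies on the way, which is another measure. Along the path the bonds change in one stage. The reacting atoms form a ring of five atoms at this saddle point.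

How high does the transition state stand? The calculation finds a barrier of 19.7 kcal/mol above the complex of the two partners, in electronic energy at B3LYP-D3(BJ)/def2-SVP in the gas phase. Beside it stands a barrier of 22.0 kcal/mol above the complex of the two partners, in electronic energy at ωB97M-V/def2-TZVP//B3LYP-D3(BJ)/def2-SVP in the gas phase.

And where do C7-C6 and O9-C8 stand near the close of the stretch? 98% into the stretch of the path in which the bonds change, the electronic energy at B3LYP-D3(BJ)/def2-SVP in the gas phase stands at 26.7 kcal/mol below the complex of the two partners; C7-C6 is 1.58 Å long (bond order 0.95), O9-C8 is 1.43 Å long (0.98).

From the point at 98% of that stretch the energy has 8.5 kcal/mol yet to fall to the minimum at the product end of the path. The calculation gives a reaction energy that comes to -35.2 kcal/mol between the minima at the two ends of the path, in electronic energy at B3LYP-D3(BJ)/def2-SVP in the gas phase.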